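What does the step `C[C:1](=O)[O:6]/[CH:5]=[N:8]/c1ccccc1>>C[C:1](=O)[N:8](c1ccccc1)[CH:5]=[O:6]` do at its labelled atoms, what is its barrier in two kinds of calculation, and what allowance does that give for a next step of its class?

N8-C1 has to form and O6-C1 has to break, while C5-O6 and C5-N8 change their bond order. As drawn, from left to right, this step is a Mumm rearrangement. The reactant is a neutral open chain whose one ring is the phenyl ring on N8. C1 is the carbonyl carbon of an acetyl group: it bears a methyl group, a doubly bonded oxygen that carries no label, and O6. O6 has two neighbours, C1 and C5. C5 stands in the middle of the chain and bears one hydrogen, the single bond to O6 and the double bond to N8. N8 has two neighbours, C5 and the phenyl ring, and carries no hydrogen. O6 and N8 are both joined to C5, so the two atoms between which the acetyl group passes stand one atom apart. The acetyl group leaves O6 and arrives on N8, with its methyl group and its carbonyl oxygen still on C1. C5 keeps its hydrogen throughout. C5-O6 rises to a double bond and C5-N8 drops to a single bond. The product is a neutral isomer of the reactant. New in it is the amide link N8-C1: N8 now bears three carbons, namely C1, C5 and the phenyl ring, and C5 with O6 is now a formyl group.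

Counted from the reactant at its lowest located minimum: electronic energies, gas phase, geometries from B3LYP-D3(BJ)/def2-SVP throughout. From B3LYP-D3(BJ)/def2-SVP to ωB97M-V/def2-TZVP this step's barrier goes from 18.6 kcal/mol to 20.5 kcal/mol: by +1.9 kcal/mol. The 96 steps of its class computed alike show +1.9 kcal/mol in the median for that change, eight of ten between +0.8 kcal/mol and +2.7 kcal/mol: this step lies inside that span. The barrier at B3LYP-D3(BJ)/def2-SVP with the class's median added came within 1.1 kcal/mol of the barrier at ωB97M-V/def2-TZVP in eight of ten or more of these steps: allow for as much on a next step of the class. For this step the sum is 20.5 kcal/mol and the barrier at ωB97M-V/def2-TZVP 20.5 kcal/mol: 0.0 kcal/mol apart, within the allowance; without the median added the miss is 1.9 kcal/mol; this step is itself among the 96 steps counted.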